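`CC[O:7][C@:4]1(CC(=O)OC)[N:1]=[N:3]1`

The carbon C4 carries two groups besides its ring bonds: the ethoxy group, through O7, and a methylene group whose next carbon is the carbonyl carbon of a methyl ester. The two other ring atoms are N1 and N3, and each is bonded to C4 and to the other. The reactant holds a three-membered ring. The whole change as drawn is `CC[O:7][C@:4]1(CC(=O)OC)[N:1]=[N:3]1>>CC[O:7][C:4]CC(=O)OC.[N:1]#[N:3]`.

Compare the two sides. C4-N1 breaks and C4-N3 breaks, and the ring opens with them. N1-N3, drawn double on the left, is drawn triple on the right and leaves as a separate molecule. C4 stays bonded to O7 and to the methylene group, and these two bonds are all that it has at the end. The step drawn here, read from left to right, is a loss of dinitrogen from a diazirine to a carbene.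

That much the drawing gives. What it leaves open is a number: how high is the barrier of this step? How many numbers can stand for one saddle point? From which point on the path is the climb counted, what does the level of theory do to it, and what does the surrounding medium do to it?

An energy needs its convention: what follows is electronic energy at ωB97M-V/def2-TZVP on geometries from B3LYP-D3(BJ)/def2-SVP in the gas phase, with each barrier counted from the reactant at its lowest located minimum, wherever nothing else is named. On that footing, the step has a barrier of 30.7 kcal/mol above the reactant at its lowest located minimum, in electronic energy at ωB97M-V/def2-TZVP//B3LYP-D3(BJ)/def2-SVP in the gas phase.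

Does the count have to start there? The reactant end of the path has a minimum of its own, and this minimum is a second starting point for the same saddle point. Counted from it, the step has a barrier of 29.3 kcal/mol above the minimum at the reactant end of the path, in electronic energy at ωB97M-V/def2-TZVP//B3LYP-D3(BJ)/def2-SVP in the gas phase.

The next question is the level of theory. What does each level make of the same structures? With the saddle point and the minima on both sides kept as optimised at B3LYP-D3(BJ)/def2-SVP, the barrier in electronic energy above the reactant at its lowest located minimum in the gas phase comes to 27.3 kcal/mol at B3LYP-D3(BJ)/def2-SVP, 33.3 kcal/mol at M06-2X/6-311+G(d,p), 33.7 kcal/mol at PBE0-D3(BJ)/def2-SVP, 30.5 kcal/mol at PBE0-D3(BJ)/def2-TZVP and 30.7 kcal/mol at ωB97M-V/def2-TZVP.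

How far do three of these values stand from the level that made the geometries? With B3LYP-D3(BJ)/def2-SVP as the reference, M06-2X/6-311+G(d,p)//B3LYP-D3(BJ)/def2-SVP gives a barrier, counted from the reactant at its lowest located minimum, that is 6.0 kcal/mol higher, in electronic energy in the gas phase. Next in line, with B3LYP-D3(BJ)/def2-SVP as the reference, PBE0-D3(BJ)/def2-SVP//B3LYP-D3(BJ)/def2-SVP gives a barrier, counted from the reactant at its lowest located minimum, that is 6.4 kcal/mol higher, in electronic energy in the gas phase. Last of the three, with B3LYP-D3(BJ)/def2-SVP as the reference, PBE0-D3(BJ)/def2-TZVP//B3LYP-D3(BJ)/def2-SVP gives a barrier, counted from the reactant at its lowest located minimum, that is 3.2 kcal/mol higher, in electronic energy in the gas phase.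

The medium remains. Two solvents and two continuum models make four further comparisons with the gas-phase count. At B3LYP-D3(BJ)/def2-SVP, in electronic energy, a conductor-like polarizable continuum model of toluene in place of the gas phase moves the barrier, counted from the reactant at its lowest located minimum, by 0.0 kcal/mol: the two values count as about the same. Beside it, at B3LYP-D3(BJ)/def2-SVP, in electronic energy, the SMD (solvation model based on density) continuum model of toluene in place of the gas phase moves the barrier, counted from the reactant at its lowest located minimum, by 0.0 kcal/mol: the two values count as about the same. Turning to the other solvent, at B3LYP-D3(BJ)/def2-SVP, in electronic energy, a conductor-like polarizable continuum model of acetonitrile in place of the gas phase moves the barrier, counted from the reactant at its lowest located minimum, by 0.0 kcal/mol: the two values count as about the same. And with the other model of that solvent, at B3LYP-D3(BJ)/def2-SVP, in electronic energy, the SMD (solvation model based on density) continuum model of acetonitrile in place of the gas phase moves the barrier, counted from the reactant at its lowest located minimum, by 0.2 kcal/mol: the two values count as about the same.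

Where does the step lead? Its products are the carbene `CCO[C]CC(=O)OC` and dinitrogen, `N#N`. The step has a reaction energy that comes to 0.5 kcal/mol between the minima at the two ends of the path, in electronic energy at B3LYP-D3(BJ)/def2-SVP in the gas phase. It closes with a reaction energy that comes to -4.2 kcal/mol between the minima at the two ends of the path, in electronic energy at ωB97M-V/def2-TZVP//B3LYP-D3(BJ)/def2-SVP in the gas phase.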